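`C/[C:1]([CH3:9])=[CH:7]/[CH:8]=[N:2]/C1CC1`

Two methyl groups sit on C1 and a cyclopropyl group sits on N2 in the reaction `C/[C:1]([CH3:9])=[CH:7]/[CH:8]=[N:2]/C1CC1>>C[C:1](=[CH2:9])/[CH:7]=[CH:8]\[NH:2]C1CC1`. The reactant is an imine whose nitrogen, N2, is double-bonded to C8. C8 carries one hydrogen and is joined by a single bond to C7, which also carries one hydrogen and is double-bonded to C1. One of the two methyl groups on C1 contains C9, and H9 is one of its three hydrogens. The atoms C9, C1, C7, C8 and N2 make up an open chain, with H9 on one end and the nitrogen on the other. H9 passes along this chain from carbon to nitrogen: the H9-C9 bond breaks and the H9-N2 bond forms. In the same step, C9-C1 rises to a double bond, C1-C7 drops to a single bond, C7-C8 rises to a double bond and C8-N2 drops to a single bond. In the product, C9 is a methylene end on C1, and N2 bears the former H9 beside the cyclopropyl group. For this reaction's class there is a card (a summary in numbers, counted over reactions of one class), made from 38 reactions that we computed ourselves; as drawn, each is a [1,5] sigmatropic shift of hydrogen from a methyl group, cis to the imine carbon and facing the lone pair of nitrogen, to the nitrogen of a 1-azadiene, giving a dienamine; these reactions all start from an aldimine of 3-methylbut-2-enal with a carbon group on nitrogen or an N-methyl aldimine of a 2-substituted 3-methylbut-2-enal. All energies here are electronic, at ωB97M-V/def2-TZVP//B3LYP-D3(BJ)/def2-SVP in the gas phase, and a barrier is measured from the minimum at the reactant end of the path. The card's median barrier is 28.9 kcal/mol, and eight of ten of its barriers lie between 28.1 kcal/mol and 29.5 kcal/mol. Tried on its own members, each left out in turn, the median of the others misses the calculated barrier by 0.5 kcal/mol on the mean; 100% of these estimates lie within two kcal/mol. The other members' median gives this reaction 28.9 kcal/mol. Computed for this reaction itself, the barrier is 30.2 kcal/mol. This barrier lies over the upper end of the span in which eight of ten of the card's barriers lie. At 1.3 kcal/mol too low, the estimate's miss is larger than the card's mean error of 0.5 kcal/mol. At the saddle point, H9-N2: between 1.31 Å and 1.33 Å in eight of ten of the card's reactions, 1.32 Å by the card's estimate, 1.30 Å in the calculation; H9-C9: between 1.39 Å and 1.41 Å in eight of ten of the card's reactions, 1.40 Å by the card's estimate, 1.42 Å in the calculation.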